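In `Cl[C:7]#[N+:6][O-:1].CS(=O)(=O)[C:4]#[N:3]>>CS(=O)(=O)[c:4]1[o:1][n:6][c:7](Cl)[n:3]1`, a chlorine atom sits on C7, the carbon end of the nitrile oxide, and a methylsulfonyl group sits on C4, the carbon of the cyano group, joined to it through sulfur. As drawn, from left to right, this step is a 1,3-dipolar cycloaddition of a nitrile oxide to a cyano group. The nitrile oxide `[O-:1][N+:6]#[C:7]Cl` is a chain of C7, N6 and O1, with a triple bond C7-N6, a formal positive charge on N6 and a formal negative charge on O1. The partner `CS(=O)(=O)[C:4]#[N:3]` has a triple bond N3-C4, and N3 is its terminal atom. Two bonds form: C7-N3 links the chlorine-bearing carbon to the nitrogen of the cyano group, and O1-C4 links the terminal oxygen of the nitrile oxide to the sulfur-bearing carbon. C7-N6 drops to a double bond, and N3-C4 drops to a double bond. The product `CS(=O)(=O)[c:4]1[n:3][c:7](Cl)[n:6][o:1]1` is a neutral five-membered ring, with the atoms in the order O1, N6, C7, N3, C4, and it bears no formal charge on N6 or O1. The zero of every barrier is the separated molecules; a solvent model enters by single points alone, on the geometries optimised in the gas phase; the barriers told here are electronic energies, all at B3LYP-D3(BJ)/def2-SVP. This step has a barrier of 2.7 kcal/mol in the gas phase and one of 4.7 kcal/mol in a conductor-like polarizable continuum model of toluene, and the shift is +2.0 kcal/mol. With 66 steps of this class counted, the barrier shifts by a median of +2.0 kcal/mol, in eight of ten steps by +1.4 kcal/mol to +2.7 kcal/mol; this step belongs to those counted and lies within that span. Where a further step of this class comes in, to get the barrier in the conductor-like model of toluene, add 2.0 kcal/mol to the one in the gas phase, plus or minus 0.7 kcal/mol, the farthest that the span runs from its median; the margin is as wide as the shift scatters in the class and says nothing of a model's accuracy. Put to this step, the rule gives 2.7 kcal/mol plus 2.0 kcal/mol, or 4.7 kcal/mol: to the tenth the barrier computed in the conductor-like model of toluene; the barrier in the gas phase, left as it is, lies 2.0 kcal/mol from the value computed in the conductor-like model of toluene.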